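I start with what is drawn. I take `CS[CH:8]=[C:7]=O` and `CC(C)[CH:1]=[O:3]`. C8 carries a methylthio group and one hydrogen. C7 is joined to C8 and carries a doubly bonded oxygen. C1 is the aldehyde carbon, with an isopropyl group and one hydrogen. O3 is its doubly bonded oxygen. The product `CS[C@H:8]1[C:7](=O)[O:3][C@H:1]1C(C)C` is drawn with a four-membered ring. C8 keeps the methylthio group and C1 keeps the isopropyl group. So I can fix the bookkeeping now: two bonds form. They are C8-C1 and C7-O3. C8-C7 drops to a single bond. C1-O3 drops to a single bond.

I now ask how these changes would be staggered. The forecaster reasoned that the methylthio group would push electron density toward C8. It reasoned that C7 would be strongly electrophilic and that O3 would be the natural nucleophile toward it. The forecaster expected C1 to be the electrophile that C8 would have to reach. The forecaster concluded that C7-O3 would change before C8-C1. It pictured O3 reaching C7 and then C8 swinging toward C1 to close the ring. The forecaster expected a path in two stages: an approach stage governed by the carbon-oxygen bond, then a closing stage governed by the carbon-carbon bond. The forecaster thought the transition state would be central, about midway along the path. The forecaster argued that an aldehyde carbon lacking a strong withdrawing group would raise the barrier. It argued that uncompensated charge separation would raise the barrier as well.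

Now I walk the path from the reactant end to the product end. Two conventions come before any number. Barriers are counted from the complex of the two partners; unless something else is named they are given in electronic energy, in the gas phase, at B3LYP-D3(BJ)/def2-SVP. Charges are IAO charges and bond orders are Wiberg bond orders in the IAO basis.

Where does the transition state lie? The transition state lies at 26% of the stretch of the path in which the bonds change. At that place I look at the two forming bonds, the distance from C8 to C1 and the distance from C7 to O3. At 26% of the stretch of the path in which the bonds change the electronic energy at B3LYP-D3(BJ)/def2-SVP in the gas phase is 22.2 kcal/mol above the complex of the two partners, with C8-C1 at 2.43 Å (bond order 0.22), C7-O3 at 1.75 Å (0.46).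

What does the climb cost? For the step I write down a barrier in electronic energy above the complex of the two partners at B3LYP-D3(BJ)/def2-SVP in the gas phase that comes to 22.2 kcal/mol. Beside it I set a barrier in electronic energy above the complex of the two partners at ωB97M-V/def2-TZVP//B3LYP-D3(BJ)/def2-SVP in the gas phase that comes to 26.2 kcal/mol. The blind forecast of 31.0 kcal/mol for the barrier in electronic energy above the complex of the two partners at B3LYP-D3(BJ)/def2-SVP in the gas phase was 8.8 kcal/mol too high.

Now the position of the saddle point on the path. The blind forecast that the transition state would be central does not hold: judged by how far the bond changes have come, the transition state is early.

I move on to the far end of the stretch. Here I read the finished ring. At 100% of the stretch of the path in which the bonds change the electronic energy at B3LYP-D3(BJ)/def2-SVP in the gas phase is 13.1 kcal/mol below the complex of the two partners, with C8-C1 at 1.61 Å (bond order 0.92), C7-O3 at 1.38 Å (1.00).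

Do the bonds change together, or one after the other? The blind forecast that the path would run in two stages does not hold: along the path the bonds change in one stage.

I take each new bond in turn. C7-O3 reaches half of its change at 29% of the stretch of the path in which the bonds change. C8-C1 reaches half of its change at 41% of that stretch.

That leaves the sequence. The blind forecast that C7-O3 would change before C8-C1 along the path has the numbers leaning for it: they put C7-O3 ahead, though not by enough on every measure for a firm call.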